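`C[CH:4]=[O:3].C=[CH:2][C:9](C)(N)[OH:8]`

The bonds to be made are C4-C2 and O3-H8, and those to be broken are C2-C9 and H8-O8, in the reaction `C[CH:4]=[O:3].C=[CH:2][C:9](C)(N)[OH:8]>>C[C:9](N)=[O:8].C=[CH:2][CH:4](C)[OH:3]`. A carbon-carbon bond forms, a hydrogen-oxygen bond forms, a carbon-carbon bond breaks, a hydrogen-oxygen bond breaks, a carbon-oxygen single bond becomes a double bond and a carbon-oxygen double bond becomes a single bond: this step and the other members of its class, steps that start from two molecules, taken from a public data set and computed anew, share this pattern of bonds. In the steps of one class the same bonds change and the same ones share an atom; the members have at most 10 non-hydrogen atoms. One partner is acetaldehyde: C4 bears a methyl group and a hydrogen atom and is joined to O3 by a double bond. The other partner is an amino alcohol in which C9 bears four different groups: a methyl group, an amino group, the hydroxyl oxygen O8 and a vinyl group attached through its inner carbon C2. H8 is the hydroxyl hydrogen on O8. In the same step C2-C9 breaks and C4-C2 forms, and the vinyl group is bound to C4 in place of C9. H8-O8 breaks and O3-H8 forms, and the hydroxyl hydrogen is bound to O3 in place of O8. C9-O8 rises to a double bond and C4-O3 drops to a single bond. At the saddle point the reacting atoms C4, C2, C9, O8, H8 and O3 form a ring of six atoms. The products are two open-chain molecules. In acetamide C9 now bears the methyl group, the amino group and a doubly bound O8; in the secondary allylic alcohol C4 now bears the methyl group, a hydrogen atom, the vinyl group and the hydroxyl oxygen O3 with the former H8. In this class two molecules meet at the saddle point; level, geometries and harmonic frequencies: B3LYP-D3(BJ)/def2-SVP; ideal gases, 298.15 K, 1 atm each; barriers count from the separated molecules. Zero-point energy, thermal enthalpy and entropy all change on the way up; the first two changes, and minus the temperature times the third, make the electronic barrier a free energy of activation. This step's barrier is 35.9 kcal/mol in electronic energy and 48.4 kcal/mol in free energy: a correction of +12.5 kcal/mol. By itself the entropy term is +13.3 kcal/mol: two molecules that moved freely are one unit at the saddle point, and that motion is now vibration. Among 109 steps of this class the correction runs from +9.4 kcal/mol to +12.7 kcal/mol in four cases of five, with +10.8 kcal/mol as its median; the step told here lies inside that range. With 10.8 kcal/mol added, the electronic barrier met the barrier in free energy within 1.9 kcal/mol in at least four of five counted steps; the same serves for a further step of the class. For this step the sum is 46.7 kcal/mol, the computed barrier 48.4 kcal/mol: a gap of 1.7 kcal/mol, inside the margin.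

How often such an estimate holds was counted on some computed cases of the class; for further cases it may hold less often.

This step's electronic barrier is better taken from ωB97M-V/def2-TZVP, which on the same geometries gives 46.8 kcal/mol.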